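In the step `[CH:8]#[C:1]/C=C\C[C@@H]1O[C@H](/C=C/C)C/C=C\C[C@@H]1Cl.C([N:6]=[N+:4]=[N-:7])c1ccc(F)cc1>>[C@@H]1(/C=C/C)C/C=C\C[C@H](Cl)[C@H](C/C=C\[c:1]2[n:7][n:4][n:6]([cH:8]2)Cc2ccc(F)cc2)O1`, which new carbon-nitrogen bond is the shorter at the saddle point, C8-N6 or C1-N7? This is a cycloaddition of an azide to a terminal alkyne that gives the 1,4-triazole. In the reactants, C8 is the terminal alkyne carbon and carries the hydrogen atom, while C1 is the inner alkyne carbon and is bonded to an alkene carbon of the side chain that joins the alkyne to the oxygen-containing ring. The chlorine atom and the propenyl group are bonded to atoms of that ring, outside the alkyne unit. In the azide, N6 carries the methylene group of the fluorobenzyl unit, N4 is the central nitrogen with a formal positive charge, and N7 is the terminal nitrogen with a formal negative charge. The fluorine atom stands para to the methylene group on the benzene ring. As drawn, C8-N6 and C1-N7 form, and no bond breaks. C8-C1 is a triple bond in the reactant and a ring bond in the product, and N6-N4 and N4-N7 are both drawn as double bonds in the azide. In the product, a five-membered triazole ring carries the fluorobenzyl group on one nitrogen and the side chain on one carbon. The neural network potential OrbMol v2 gave both geometries and energies. The potential was trained to match ωB97M-V/def2-TZVPD. A small network trained on like steps at the potential's target DFT level corrected both geometries and energies.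

How long are the new bonds at the saddle point? C8-N6 at the saddle point, 2.07 Å, is shorter than C1-N7, 2.22 Å. The triazole ring has a C8-N6 distance of 1.35 Å at the path's end and C1-N7 at 1.37 Å at the product end of the path. Bond orders (Wiberg) and charges are those of GFN2-xTB. What bond orders do the new bonds and the multiple bonds of the reactants have at the saddle point? The new bonds show a bond order of 0.29 for C8-N6 at the saddle point and a bond order of 0.24 for C1-N7. The alkyne unit has a bond order of 2.51 for C8-C1, and the azide unit has a bond order of 1.43 for N6-N4 and a bond order of 2.11 for N4-N7.

How large is the barrier, and what is the energy of the whole step? Counting starts at the complex of the two partners, in gas-phase electronic energy. For this step the computation finds a barrier that comes to 24.7 kcal/mol. The computed energies assign the step a reaction energy that comes to -69.4 kcal/mol, from start to end of the path. One arrangement and conformer of the partners was followed, and a lower one may exist.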